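On the left of `CC(C)[C@H:6]([O:2][CH:4]=[CH2:8])[C:5]#[C:3]C>>CC(C)[CH:6]=[C:5]=[C:3](C)[CH2:8][CH:4]=[O:2]`, C6 carries an isopropyl group, a hydrogen, the oxygen O2 and the alkyne carbon C5. The far alkyne carbon C3 bears a methyl group. O2 links C6 to the vinyl unit C4 and C8, and C8 is a methylene end. On the right, C6, C5 and C3 form an allene, and C4 and O2 form an aldehyde. O2-C6 breaks and C8-C3 forms as the new bond, while C4-O2 and C5-C6 rise to double bonds, C3-C5 drops from a triple to a double bond and C8-C4 drops to a single bond.

As drawn, from left to right, this step is a propargyl Claisen-type [3,3]-sigmatropic rearrangement to an allene.

In the computed transition state, the group on the carbon losing its bond to oxygen is pseudo-axial: seen along the breaking bond, it lies nearer than that carbon's hydrogen to the carbon beyond the oxygen; the pseudo-equatorial arrangement was not computed, so this barrier is that of the pseudo-axial arrangement alone and is not shown to be the reaction's lowest.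

From these structures the electrons should shift in one cyclic movement around the ring of six atoms. The forecaster reasoned that no intermediate could form on such a path, so it expected one stage and a single transition state.

The forecaster argued that the developing allene and the groups on C6 would assist the loss of O2-C6. The forecaster reasoned that C3 would have to bend toward C8 and that a bond to an alkyne carbon would be geometrically demanding. O2-C6 should therefore break ahead of the forming of C8-C3.

Bond breaking and bond making should still be comparably advanced overall, and the forecaster concluded that the transition state would lie central. For the barrier, the forecaster assumed a cost typical of aliphatic rearrangements of this type. It judged that bending at the alkyne would add a little and that the alkyl group on C6 would ease cleavage.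

For the calculation, the level is B3LYP-D3(BJ)/def2-SVP in the gas phase and the energies are given in electronic energy, unless something else is named; a barrier is counted from the minimum at the reactant end of the path. By bond order is meant the Wiberg bond order in the IAO basis, by charge the IAO charge.

What do C8-C3 and O2-C6 show on the climb? At 3% of the stretch of the path in which the bonds change the electronic energy at B3LYP-D3(BJ)/def2-SVP in the gas phase is 14.1 kcal/mol above the minimum at the reactant end of the path, with C8-C3 at 2.67 Å (bond order 0.04), O2-C6 at 1.50 Å (0.85).

Where does the transition state lie? The transition state lies at 40% of the stretch of the path in which the bonds change. The blind forecast that the transition state would be central holds: the two forming and breaking bonds have made 40% of their change in bond order at the transition state, on average: by that measure (under 40% early, over 60% late) it is central; where it lies on the way, in per cent of the stretch, is another measure.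

How high is the barrier? The calculation arrives at a barrier in electronic energy above the minimum at the reactant end of the path at ωB97M-V/def2-TZVP//B3LYP-D3(BJ)/def2-SVP in the gas phase that comes to 32.5 kcal/mol. Beside it stands a barrier in electronic energy above the minimum at the reactant end of the path at B3LYP-D3(BJ)/def2-SVP in the gas phase that comes to 26.5 kcal/mol. The blind forecast of 29.0 kcal/mol for the barrier in electronic energy above the minimum at the reactant end of the path at B3LYP-D3(BJ)/def2-SVP in the gas phase came out 2.5 kcal/mol too high.

Do the two bonds change together or one after the other? The blind forecast that O2-C6 would change before C8-C3 along the path has the numbers leaning for it: they put O2-C6 ahead, though not by enough on every measure for a firm call. Bond by bond, O2-C6 reaches half of its change at 38% of the stretch of the path in which the bonds change, and C8-C3 reaches half of its change at 56% of that stretch.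

How many stages does the path pass through? The blind forecast that the path would run in one stage holds: along the path the bonds change in one stage.

Where do C8-C3 and O2-C6 stand beyond the transition state? At 77% of the stretch of the path in which the bonds change the electronic energy at B3LYP-D3(BJ)/def2-SVP in the gas phase is 9.4 kcal/mol above the minimum at the reactant end of the path, with C8-C3 at 1.81 Å (bond order 0.77), O2-C6 at 2.21 Å (0.11). At 77% of that stretch the path is not yet at its end: the energy there lies 28.6 kcal/mol above the minimum at the product end of the path. The calculation assigns the step a -19.2 kcal/mol reaction energy in electronic energy between the minima at the two ends of the path at B3LYP-D3(BJ)/def2-SVP in the gas phase.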